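`c1ccc([C:8]#[N+:4][S-:9])cc1.C[C:6]#[C:5]Br`

Notes to self on this step. Start with what sits where. In the nitrile sulfide, a phenyl group sits on C8, C8 is triple-bonded to N4, and S9 is the terminal atom. N4 carries the formal positive charge and S9 the formal negative one. The alkyne has a methyl group on C6 and a bromine on C5. The reaction as drawn: `c1ccc([C:8]#[N+:4][S-:9])cc1.C[C:6]#[C:5]Br>>C[c:6]1[c:8](-c2ccccc2)[n:4][s:9][c:5]1Br`. C8-C6 forms and S9-C5 forms. The product is a five-membered ring.

As drawn, from left to right, this step is a 1,3-dipolar cycloaddition of a nitrile sulfide to an alkyne.

The forecaster reasoned that the nitrile sulfide would sit high above its products because its sulfur-nitrogen bond was weak. It expected a very strongly downhill reaction, since two pi bonds would be traded for two sigma bonds and an aromatic heterocycle would form. For the climb, the forecaster thought that the soft sulfur end should interact well with the alkyne. It reasoned that the bromine on C5 should lower the alkyne's empty orbitals. It thought that the methyl group on C6 and the stiff alkyne would add some resistance. The forecaster judged that the intrinsic reactivity of the nitrile sulfide would keep the barrier low.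

Convention first: the setting, unless another is named: electronic energy, ωB97M-V/def2-TZVP//B3LYP-D3(BJ)/def2-SVP, the gas phase, with a barrier measured from the separated molecules. The calculation gives a barrier that comes to 14.6 kcal/mol above the separated molecules, in electronic energy at ωB97M-V/def2-TZVP//B3LYP-D3(BJ)/def2-SVP in the gas phase. The blind forecast of 11.0 kcal/mol for the barrier in electronic energy above the separated molecules at ωB97M-V/def2-TZVP//B3LYP-D3(BJ)/def2-SVP in the gas phase turned out 3.6 kcal/mol too low.

Now go through the kinds of energy, one at a time. The zero-point term comes next, and the step shows a barrier that comes to 15.2 kcal/mol above the separated molecules, in electronic energy with zero-point energy at ωB97M-V/def2-TZVP//B3LYP-D3(BJ)/def2-SVP in the gas phase. The enthalpy of activation is the heat content of the saddle point minus that of the starting molecules, with the vibrational and thermal terms included. Here that kind of energy yields a barrier that comes to 15.0 kcal/mol above the separated molecules, in enthalpy at ωB97M-V/def2-TZVP//B3LYP-D3(BJ)/def2-SVP in the gas phase. Free energy is the next kind, and the same saddle point has a barrier that comes to 25.9 kcal/mol above the separated molecules, in free energy (harmonic, 1 atm) at ωB97M-V/def2-TZVP//B3LYP-D3(BJ)/def2-SVP in the gas phase. The low-mode treatment brings a barrier that comes to 27.0 kcal/mol above the separated molecules, in free energy (low modes after Grimme, 1 atm) at ωB97M-V/def2-TZVP//B3LYP-D3(BJ)/def2-SVP in the gas phase. The standard state is the last switch, with a barrier that comes to 24.0 kcal/mol above the separated molecules, in free energy (harmonic, 1 M) at ωB97M-V/def2-TZVP//B3LYP-D3(BJ)/def2-SVP in the gas phase and a barrier that comes to 25.1 kcal/mol above the separated molecules, in free energy (low modes after Grimme, 1 M) at ωB97M-V/def2-TZVP//B3LYP-D3(BJ)/def2-SVP in the gas phase.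

Now the starting point of the count. So far every count began at the separated molecules. The two partners also form a complex. That is a second starting point. Counting from it brings a barrier that comes to 19.2 kcal/mol above the complex of the two partners, in electronic energy at ωB97M-V/def2-TZVP//B3LYP-D3(BJ)/def2-SVP in the gas phase. The same zero in free energy has a barrier that comes to 22.5 kcal/mol above the complex of the two partners, in free energy (harmonic, 1 atm) at ωB97M-V/def2-TZVP//B3LYP-D3(BJ)/def2-SVP in the gas phase.

Finally, where the step leads. The path ends with a reaction energy of -82.4 kcal/mol between the minima at the two ends of the path, in electronic energy at ωB97M-V/def2-TZVP//B3LYP-D3(BJ)/def2-SVP in the gas phase. The geometry level has a reaction energy of -73.2 kcal/mol between the minima at the two ends of the path, in electronic energy at B3LYP-D3(BJ)/def2-SVP in the gas phase. The two sides as separate molecules show a reaction energy of -87.0 kcal/mol between the separate, relaxed molecules of the two sides, in electronic energy at ωB97M-V/def2-TZVP//B3LYP-D3(BJ)/def2-SVP in the gas phase. The blind forecast of -66.0 kcal/mol for the reaction energy in electronic energy between the separate, relaxed molecules of the two sides at ωB97M-V/def2-TZVP//B3LYP-D3(BJ)/def2-SVP in the gas phase turned out 21.0 kcal/mol too high.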